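How high is the barrier of this step, and how much does that number differ from one level of theory to another?

Let us begin with the drawing: `Br/[CH:9]=[CH:8]/[CH:3]=[CH2:4].c1cc(C[CH:6]=[O:5])co1>>Br[C@H:9]1[CH:8]=[CH:3][CH2:4][C@@H:6](Cc2ccoc2)[O:5]1`. The bromine sits on C9, at one end of a chain of four carbons with two double bonds, and C4 is the methylene end at the other side of that chain. C9 and C8 share one of the double bonds, C3 and C4 the other. In the second molecule, C6 is the aldehyde carbon, double-bonded to O5, and next to it stands a methylene group that leads to a five-membered ring with one oxygen atom. That ring is drawn alike on both sides of the arrow.

Now read off what has to change. C4-C6 forms and C9-O5 forms, so a six-membered ring closes in the product. C3-C8 rises to a double bond. C4-C3 drops to a single bond, C8-C9 drops to a single bond, and C6-O5 drops to a single bond.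

The step drawn here, read from left to right, is a hetero-Diels-Alder reaction of a diene with a heterodienophile.

The saddle point and the minima on both sides were optimised at B3LYP-D3(BJ)/def2-SVP in gas phase. At the saddle point the reacting atoms form a ring of six atoms, and the shape is endo. Every other level here is a single point on those geometries. So there are three questions for us. How high is the barrier at the geometry's own level? What does each other level give? And how far is each from the geometry's own level?

Unless something else is named, barriers are counted from the separated molecules and given in electronic energy, in the gas phase, at B3LYP-D3(BJ)/def2-SVP. The calculation gives a barrier of 18.0 kcal/mol at B3LYP-D3(BJ)/def2-SVP in the gas phase, in electronic energy, above the separated molecules. Change the basis set alone on those geometries, and the result is a barrier of 21.8 kcal/mol at B3LYP-D3(BJ)/def2-TZVP//B3LYP-D3(BJ)/def2-SVP in the gas phase, in electronic energy, above the separated molecules. Return to the original basis set with a second functional, and there stands a barrier of 16.1 kcal/mol at PBE0-D3(BJ)/def2-SVP//B3LYP-D3(BJ)/def2-SVP in the gas phase, in electronic energy, above the separated molecules. The remaining level changes both functional and basis set, and its result is a barrier of 23.6 kcal/mol at ωB97M-V/def2-TZVP//B3LYP-D3(BJ)/def2-SVP in the gas phase, in electronic energy, above the separated molecules.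

What about the whole step, from the two starting molecules to `Br[C@H]1C=CC[C@@H](Cc2ccoc2)O1`? The geometry's own level has a reaction energy of -31.6 kcal/mol at B3LYP-D3(BJ)/def2-SVP in the gas phase, in electronic energy, between the separate, relaxed molecules of the two sides. The change of basis set brings a reaction energy of -25.6 kcal/mol at B3LYP-D3(BJ)/def2-TZVP//B3LYP-D3(BJ)/def2-SVP in the gas phase, in electronic energy, between the separate, relaxed molecules of the two sides. The second functional brings a reaction energy of -38.9 kcal/mol at PBE0-D3(BJ)/def2-SVP//B3LYP-D3(BJ)/def2-SVP in the gas phase, in electronic energy, between the separate, relaxed molecules of the two sides. The remaining level brings a reaction energy of -31.1 kcal/mol at ωB97M-V/def2-TZVP//B3LYP-D3(BJ)/def2-SVP in the gas phase, in electronic energy, between the separate, relaxed molecules of the two sides.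

That leaves the shifts in the barrier, taken in the same order. For the change of basis set, with B3LYP-D3(BJ)/def2-SVP as the reference, B3LYP-D3(BJ)/def2-TZVP//B3LYP-D3(BJ)/def2-SVP gives a barrier, counted from the separated molecules, that is 3.8 kcal/mol higher, in electronic energy in the gas phase. For the second functional, with B3LYP-D3(BJ)/def2-SVP as the reference, PBE0-D3(BJ)/def2-SVP//B3LYP-D3(BJ)/def2-SVP gives a barrier, counted from the separated molecules, that is 1.9 kcal/mol lower, in electronic energy in the gas phase. And for the remaining level, with B3LYP-D3(BJ)/def2-SVP as the reference, ωB97M-V/def2-TZVP//B3LYP-D3(BJ)/def2-SVP gives a barrier, counted from the separated molecules, that is 5.6 kcal/mol higher, in electronic energy in the gas phase.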